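`C[C:6]1=[N+:9]([O-:8])CCC1.C[N:1]=[CH2:2]`

What actually changes when this nitrone meets this imine, and how far does its barrier depend on the kind of calculation?

Start with the groups on the reacting atoms as drawn: a methyl group on C6, a methyl group on N1 and two hydrogens on C2, in `C[C:6]1=[N+:9]([O-:8])CCC1.C[N:1]=[CH2:2]>>C[C@@:6]12CCC[N:9]1[O:8][CH2:2][N:1]2C`. As drawn, from left to right, this step is a 1,3-dipolar cycloaddition of a nitrone to an imine.

Take the nitrone first, `C[C:6]1=[N+:9]([O-:8])CCC1`. Its five-membered ring is made of C6, N9 and three methylene carbons. C6 carries the methyl group, has no hydrogen and is double-bonded to N9. N9 bears the formal positive charge; it is bonded to O8 and, on its other side, to a ring methylene group. O8 bears the formal negative charge and has no other neighbour. The chain C6, N9, O8 therefore has C6 and O8 as its two ends.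

The imine, `C[N:1]=[CH2:2]`, has its double bond between N1 and C2. N1 carries the methyl group, and C2 is a methylene end.

Now the bonds. Each end of the nitrone chain takes one end of the imine: C6-N1 forms between the ring carbon and the imine nitrogen, and O8-C2 forms between the oxygen and the methylene end. Two bonds form and none breaks. C6-N9 drops to a single bond, and N1-C2 drops to a single bond.

The product, `C[C@@:6]12CCC[N:9]1[O:8][CH2:2][N:1]2C`, holds a new five-membered ring of C6, N9, O8, C2 and N1, fused to the original ring along C6-N9. N9 and O8 carry no formal charge in it, and C6 is now a stereocentre bearing the methyl group, a ring methylene group, N9 and N1.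

Barriers from the separated molecules, in electronic energy, in the gas phase, on geometries optimised at B3LYP-D3(BJ)/def2-SVP. The transition state computed for this step is the exo one; the endo one lies lower in energy. 20.1 kcal/mol at B3LYP/def2-SVP, 12.1 kcal/mol at B3LYP-D3(BJ)/def2-SVP: this step's barrier moves by -8.0 kcal/mol between the two. Its class, 56 steps computed alike, has a median of -8.0 kcal/mol for that change, with eight of ten from -9.1 kcal/mol to -6.7 kcal/mol: this step lies inside that span. Add the class's median to a barrier at B3LYP/def2-SVP: in eight of ten or more of these steps the sum lay within 1.3 kcal/mol of the barrier at B3LYP-D3(BJ)/def2-SVP; on a next step of the class allow for as much. On this step itself 20.1 kcal/mol with the median added gives 12.1 kcal/mol, 0.0 kcal/mol from the 12.1 kcal/mol at B3LYP-D3(BJ)/def2-SVP: within that allowance; with nothing added the two barriers lie 8.0 kcal/mol apart; this step is one of the 56 steps counted.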